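`C[C:7]([O:8][CH2:6][C:9](CC#N)=[CH2:2])=[S:3]`

How much does a quoted reaction energy for this step depend on the kind of energy behind it, and with which sign?

Start with the ring of six reacting atoms, S3, C7, O8, C6, C9 and C2, which stand in the reaction as drawn: `C[C:7]([O:8][CH2:6][C:9](CC#N)=[CH2:2])=[S:3]>>C[C:7](=[O:8])[S:3][CH2:2][C:9](CC#N)=[CH2:6]`. The step drawn here, read from left to right, is a [3,3] rearrangement of an O-allylic thiono compound to the S-allylic thiolo compound, drawn as one step.

The molecule on the left is the thiono compound, with sulfur S3 as a terminal atom on C7 and oxygen O8 as the link from C7 to the methylene carbon C6; C2 is a terminal methylene carbon on C9. The molecule on the right is the thiolo compound, with oxygen O8 as the terminal atom on C7 and sulfur S3 as the link from C7 to C2; here C6 is the terminal methylene carbon on C9. S3-C2 is the new bond on the product side, between sulfur and a methylene carbon. O8-C6 breaks, between oxygen and the other methylene carbon. C7-O8 rises to a double bond, and S3-C7 drops to a single bond. C6-C9 rises to a double bond, and C9-C2 drops to a single bond. Outside the ring, C7 carries a methyl group, and C9 carries a methylene carbon bearing the cyano group. C6 and C2 each carry two hydrogens.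

The two reaction energies told here are taken between the reactant and the product, each at its lowest located minimum, as the product side's energy less the reactant side's; a single level serves throughout, B3LYP-D3(BJ)/def2-SVP in the gas phase, for geometries and harmonic frequencies too; the class is one in which one molecule becomes another. For this step the calculation gives a reaction energy of -12.6 kcal/mol in electronic energy and of -13.6 kcal/mol with zero-point energy: its correction is -1.0 kcal/mol. Every vibration keeps some energy even at absolute zero, its zero-point energy; as many molecules leave as entered, and what changes is how stiff the vibrations are. For the 14,077 computed steps of whatever class in which one molecule becomes another, the largest with 26 non-hydrogen atoms, 0.0 kcal/mol is the median correction, and from -0.9 kcal/mol to +1.8 kcal/mol lie four in five; where no class is known, nothing is added to the electronic reaction energy; keep a margin of 1.8 kcal/mol. In this class by itself 344 steps are counted: a median correction of -0.8 kcal/mol, with four in five from -1.0 kcal/mol to -0.7 kcal/mol; this step lies at the lower end of that range. The class's rule gives a further step's reaction energy with zero-point energy as its electronic reaction energy less 0.8 kcal/mol, give or take 0.2 kcal/mol, that range's farthest reach from its median; both margins are on the correction between the two kinds of energy, neither on the level's own error. On this step the coarser rule adds nothing: -12.6 kcal/mol against -13.6 kcal/mol computed, 1.0 kcal/mol apart, inside the coarser rule's margin of 1.8 kcal/mol. With the class's median instead, -12.6 kcal/mol less 0.8 kcal/mol makes -13.4 kcal/mol, 0.2 kcal/mol away from the computed -13.6 kcal/mol, inside the class's margin of 0.2 kcal/mol; here the class's rule comes nearer.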